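Start with what the forecaster could see: the structures, the bonds that change, the level and the medium. It saw no number of the calculation. So you and I begin in the same place, with the reaction as drawn: `C[CH:3]=[N+:9]=[N-:1].C[C:8]#[C:7]CO>>C[C@@H:3]1[N:9]=[N:1][C:8](C)=[C:7]1CO`.

The step drawn here, read from left to right, is a 1,3-dipolar cycloaddition of a diazo compound to an alkyne.

Partner A is `C[CH:3]=[N+:9]=[N-:1]`, which bears N1, C3 and N9, and partner B is `C[C:8]#[C:7]CO`, which bears C7 and C8.

What can you read off the drawing? C3 carries a methyl group and is bonded to N9, and N9 is bonded to N1. C7 carries the hydroxymethyl group, and C8 carries a methyl group. Two bonds form, C3-C7 and N1-C8, and they close a ring of five atoms. C3-N9 is drawn double on the left and single on the right. C7-C8 is drawn triple on the left and double on the right.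

What would someone make of this with no computer at hand? The forecaster reasoned that C3 would be the nucleophilic end of the dipole. It judged the electronic match with an unactivated alkyne to be moderate. It expected the alkyl groups on both partners to add repulsion in the approach and to lift the barrier somewhat. From this the forecaster inferred a figure for the barrier. The forecaster expected C3-C7 to be the shorter of the two forming bonds at the transition state. It reasoned that C3 would be the better nucleophile and, probably mistakenly, that the hydroxymethyl group would make C7 the more electrophilic alkyne carbon, though such a group usually gives that role to the far carbon, here C8. The forecaster expected an early transition state, because it judged ring formation from an alkyne to be strongly exothermic.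

Now to the calculation. How high is the climb? What follows is electronic energy at M06-2X/def2-TZVP on geometries from B3LYP-D3(BJ)/def2-SVP in the gas phase, with each barrier counted from the separated molecules, wherever nothing else is named. Let several functionals answer on the same structures. On the geometries optimised at B3LYP-D3(BJ)/def2-SVP, the saddle point's and those of the minima on both sides, the barrier in electronic energy above the separated molecules in the gas phase comes to 12.3 kcal/mol at B3LYP-D3(BJ)/def2-SVP, 17.5 kcal/mol at B3LYP/6-31G(d), 11.9 kcal/mol at PBE0-D3(BJ)/def2-SVP, 15.4 kcal/mol at ωB97X-D/def2-SVP and 17.0 kcal/mol at M06-2X/def2-TZVP. The blind forecast of 18.0 kcal/mol for the barrier in electronic energy above the separated molecules at M06-2X/def2-TZVP//B3LYP-D3(BJ)/def2-SVP in the gas phase turned out 1.0 kcal/mol too high, which counts as a hit. For the whole step, the calculation has a -53.6 kcal/mol reaction energy at M06-2X/def2-TZVP//B3LYP-D3(BJ)/def2-SVP in the gas phase, in electronic energy, between the separate, relaxed molecules of the two sides.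

Does anything stop along the way? The path runs in one stage.

What does the climb pay for? You can split it at the saddle point into the cost of bending each partner and the interaction between the bent partners. The 16.4 kcal/mol of electronic energy to distort partner A, the 10.2 kcal/mol of electronic energy to distort partner B and the electronic interaction energy of -14.3 kcal/mol between them add up to the barrier of 12.3 kcal/mol in electronic energy above the separated molecules at B3LYP-D3(BJ)/def2-SVP in the gas phase. The electronic distortion energy of partner B at B3LYP-D3(BJ)/def2-SVP in the gas phase, 10.2 kcal/mol, is smaller than that of partner A, 16.4 kcal/mol.

Next, the frontier orbitals of the two partners. The gap from the HOMO of partner A to the LUMO of partner B at B3LYP-D3(BJ)/def2-SVP, 6.4 eV, is larger than the gap from the HOMO of partner B to the LUMO of partner A at B3LYP-D3(BJ)/def2-SVP, 5.7 eV.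

And what does a surrounding medium do? At B3LYP-D3(BJ)/def2-SVP, in electronic energy, a conductor-like polarizable continuum model of acetonitrile in place of the gas phase raises the barrier, counted from the separated molecules, by 1.1 kcal/mol. At B3LYP-D3(BJ)/def2-SVP, in electronic energy, the SMD (solvation model based on density) continuum model of toluene in place of the gas phase moves the barrier, counted from the separated molecules, by 0.8 kcal/mol: the two values count as about the same.

Turn now to the geometry of the saddle point, one forming bond at a time. The optimised structure has C3-C7 at 2.28 Å at the transition state. The forecast of 2.22 Å for C3-C7 turned out 0.06 Å too short, which counts as a hit.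

Now the partner bond. Here the structure has N1-C8 at 2.32 Å. The forecast of 2.42 Å for N1-C8 turned out 0.10 Å too long, which counts as a hit.

For scale, the finished ring has C3-C7 at 1.50 Å at the product end of the path and N1-C8 at 1.44 Å.

Lengths are one measure, and electrons give you another. Charges are IAO charges and bond orders are Wiberg bond orders in the IAO basis, at B3LYP-D3(BJ)/def2-SVP. Where has the charge gone by the saddle point? Partner A has given up 0.10 e of charge at the transition state, and partner B has taken up 0.10 e of charge at the transition state.

Then the bond orders. The bond order of C3-C7 at the transition state, 0.29, and that of N1-C8, 0.25, are about the same. The three bonds of the starting molecules stand at C3-N9 with a bond order of 1.31 at the transition state, C7-C8 with a bond order of 2.49 and N9-N1 with a bond order of 2.28.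

How far have the forming bonds come? C3-C7 has made 28% of its change in bond order, and N1-C8 has made 23% of its change in bond order. The two forming bonds have made 26% of their change in bond order on average, and the calculation has a synchronicity of 0.89 at the transition state.

The blind forecast that the transition state would be early holds: this is an early transition state.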